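On seeing the two structures, the forecaster thought of a cycloaddition in which a nitrogen-oxygen double bond adds across the ends of a chlorinated diene to close a ring. The forecaster reasoned that such a double bond is weak and carries low-lying empty orbitals, so that the barrier should come out under that of an all-carbon reaction of like substitution. The chlorine was thought to hold the diene back slightly, and the methyl group on nitrogen was expected to change nothing of weight. On the geometry, the forecaster argued that nitrogen should bind ahead of oxygen, since it assumed the greater acceptor-orbital coefficient on nitrogen and an unsubstituted carbon end as its target. The carbon-oxygen contact to the chlorine-bearing carbon was therefore expected to be the longer of the two. Both new bonds were expected to be long at the saddle point, because the forecaster pictured an energy-releasing reaction with a reactive partner, and it guessed an early transition state.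

What the drawn structures themselves say can be set down before any number. To fix the names, partner A is `[CH2:3]=[CH:8]/[CH:9]=[CH:6]/Cl`, which bears C3, C6, C8 and C9, and partner B is `C[N:7]=[O:5]`, which bears O5 and N7. C3 is the methylene end of the four-carbon chain and C6 is the end that bears chlorine; C8 and C9 lie between them. C3-N7 forms and C6-O5 forms, so the product `C[N:7]1[CH2:3][CH:8]=[CH:9][C@H:6](Cl)[O:5]1` holds a ring of six atoms. Within it C8-C9 rises to a double bond. C3-C8 drops to a single bond, C9-C6 drops to a single bond, and N7-O5 drops to a single bond. At the transition state the reacting atoms form a ring of six atoms, and the arrangement treated is the exo one.

The question of geometry comes next, beginning with the nitrogen end. The optimised saddle point has C3-N7 measuring 1.92 Å at the transition state, against C3-N7 measuring 1.46 Å at the product end of the path. The blind forecast of 2.10 Å for C3-N7 at the transition state is 0.18 Å longer than the calculated value. At the oxygen end the same structure shows C6-O5 measuring 2.33 Å, and the ring once closed has C6-O5 measuring 1.41 Å at the product end of the path. For this second contact, the blind forecast of 2.40 Å for C6-O5 at the transition state is 0.07 Å longer than the calculated value and counts as a hit.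

Distances alone do not tell how much bonding has been built, and for that a convention is needed: by bond order is meant the Wiberg bond order in the IAO basis, by charge the IAO charge, at B3LYP-D3(BJ)/def2-SVP. By this count the calculation finds C3-N7 with a bond order of 0.49 at the transition state and C6-O5 with a bond order of 0.23. The bonds of the old framework can be read in the same way, with C3-C8 with a bond order of 1.38, C9-C6 with a bond order of 1.50 and C8-C9 with a bond order of 1.38. In partner B the saddle point shows N7-O5 with a bond order of 1.53. As a summary of the two new bonds, the two forming bonds have made 36% of their change in bond order on average. Regarding the place of the saddle point on the path, the blind forecast that the transition state would be early holds: this is an early transition state.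

Electron flow between the two molecules can be followed as well: partner A has given up 0.12 e of charge at the transition state. On oxygen this appears as a charge of -0.24 e on O5 at the reactant end of the path and a charge of -0.31 e on O5 at the transition state.

There remains the height of the saddle point. For all energies, the level is ωB97M-V/def2-TZVP//B3LYP-D3(BJ)/def2-SVP in the gas phase and the energies are given in electronic energy with zero-point energy, unless something else is named; a barrier is counted from the separated molecules. A decomposition is available at the level of the geometry, where the 19.7 kcal/mol of electronic energy to distort partner A, the 2.9 kcal/mol of electronic energy to distort partner B and the electronic interaction energy of -11.7 kcal/mol between them add up to the barrier of 10.9 kcal/mol in electronic energy above the separated molecules at B3LYP-D3(BJ)/def2-SVP in the gas phase. The refined energy of the same structure yields a barrier in electronic energy with zero-point energy above the separated molecules at ωB97M-V/def2-TZVP//B3LYP-D3(BJ)/def2-SVP in the gas phase that comes to 23.7 kcal/mol. The blind forecast of 13.0 kcal/mol for the barrier in electronic energy with zero-point energy above the separated molecules at ωB97M-V/def2-TZVP//B3LYP-D3(BJ)/def2-SVP in the gas phase lies 10.7 kcal/mol under the calculated value.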